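In the reactant `C[C@@H]1[C@@H]([N+](=O)[O-])[C@@H:4]2[N:3]=[N:7][C@@:2]1(C)[N:1]=[N:9]2`, the reacting atoms are the two bridgehead carbons C2 and C4 and the four ring nitrogen atoms N1, N3, N7 and N9. C2 carries a methyl group and C4 carries a hydrogen atom; the nitrogen atoms carry no substituent. The methyl group on C2 is thus the one group that sits directly on a labelled atom. Next to each bridgehead stands an unlabelled ring carbon with one hydrogen atom and one substituent: the neighbour of C2 bears a second methyl group, and the neighbour of C4 bears the nitro group. These two ring carbons are bonded to each other. Three links of two atoms each join C2 to C4: N7 and N3, drawn with a double bond between them; N1 and N9, likewise double-bonded; and the two substituted ring carbons.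

The reaction as drawn is `C[C@@H]1[C@@H]([N+](=O)[O-])[C@@H:4]2[N:3]=[N:7][C@@:2]1(C)[N:1]=[N:9]2>>C[C@@H]1[C@@H]([N+](=O)[O-])[CH:4]=[N:3][N:7]=[C:2]1C.[N:9]#[N:1]`.

As drawn, from left to right, this step is a retro-Diels-Alder loss of dinitrogen from the bicyclic adduct of an azine and an alkene.

Two bonds break in this step, C2-N1 and N9-C4. Both are carbon-nitrogen single bonds, and they are the two bonds that tie N1 and N9 to the skeleton. Their carbon ends differ as drawn: C2 carries the methyl group, while C4 carries the hydrogen atom and has the nitro-bearing carbon beside it. With both bonds cut, N1 and N9 leave as dinitrogen, `[N:9]#[N:1]`, and N1-N9, drawn double in the reactant, is the triple bond of that molecule. The other atoms stay in one six-membered ring, `C[C:2]1=[N:7][N:3]=[CH:4][C@H]([N+](=O)[O-])[C@H]1C`, made up of C2, N7, N3, C4 and the two substituted carbons. In that ring C2-N7 rises to a double bond, C4-N3 rises to a double bond, and N3-N7 drops to a single bond. The methyl group on C2, the hydrogen atom on C4, the nitro group and the second methyl group all stay where they were drawn.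

The drawn ends leave open how far the two breaking bonds have come at the saddle point. The path from that saddle point was followed down to both ends.

Energies are electronic, at B3LYP-D3(BJ)/def2-SVP in the gas phase, counted from the minimum at the reactant end of the path; how far a bond has come means the share made of its change in Wiberg bond order between the path's two ends. The barrier comes to 8.6 kcal/mol, the reaction energy to -37.1 kcal/mol. At the saddle point C2-N1 measures 1.80 Å (bond order 0.56) and N9-C4 measures 1.81 Å (bond order 0.57). On the mean the two breaking bonds have come 41% of their way at the saddle point; the 376 steps of its class computed alike show a median of 39%, eight of ten between 36% and 42%: this step lies at the upper edge of that span, within a point of its end. Of these steps the half with a reaction energy of -35.3 kcal/mol or under has its saddle points at a median of 38%, the other half at 39%: within a point of each other: in this class the two halves do not part; this step is of the more downhill half. Its class beside two others computed alike, in the order of their median reaction energies; each gives that median and the median of how far the bonds have come at the saddle points: this step's class, 376 steps: -35.3 kcal/mol, 39%; a loss of carbon dioxide from a beta-lactone ([2+2] cycloreversion to an alkene), 170 steps: -14.9 kcal/mol, 59%; a loss of dinitrogen from a diazirine to a carbene, 59 steps: +3.0 kcal/mol, 39%. Within 3 points of the median of this step's class: there lie eight of ten or more of its steps, and so much a next step of the class has to allow for. At the more reliable ωB97M-V/def2-TZVP the median reaction energy for the loss of dinitrogen from a diazirine to a carbene would be about -2 kcal/mol in place of +3.0 kcal/mol, so over half of the steps counted for it are downhill, not uphill.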